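`CC[C:2](N)([N:9]=[C:3]=O)[C:7](=O)O`

Question: for the shift of the carboxyl carbon C7 from C2 to C3 in `CC[C:2](N)([N:9]=[C:3]=O)[C:7](=O)O`, how high is the barrier, and what do the two changing carbon-carbon bonds look like at the saddle point?

The forecaster could see the drawn reactant and product, the list of bonds that change, and the method to be used. It could see nothing of what the calculation gave. The whole step is `CC[C:2](N)([N:9]=[C:3]=O)[C:7](=O)O>>CC/[C:2](N)=[N:9]\[C:3](=O)[C:7](=O)O`. In the reactant C2 carries an ethyl group, an amino group, the isocyanate nitrogen N9 and the carboxyl carbon C7. In the product, `CC/[C:2](N)=[N:9]\[C:3](=O)[C:7](=O)O`, C7 sits on C3. Between the two drawings C7-C2 breaks and C7-C3 forms. C2-N9 rises to a double bond, and C3-N9 drops to a single bond. The reacting atoms C7, C2, N9 and C3 make up a ring of four atoms at the transition state.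

The forecaster pictured C7 bridging C2 and C3 in a tight ring closed by N9. It reasoned that the lone pair of the amino group could support C2 as the carboxyl carbon departs. It thought that C3 would readily accept the incoming carbon. The forecaster judged that the tight ring would nonetheless cost energy, so it expected a barrier that would be felt but would stop short of prohibitive. The forecaster assumed that the two partial bonds would be of like strength, so it expected a central transition state. The breaking bond was expected to be a little shorter there than the forming one.

The saddle point and the energies are the RGD1 data set's: electronic energies at B3LYP-D3/TZVP in the gas phase, each side as the set optimised it. The set assigned the saddle point to this reaction with a trained classifier and reports no path followed from it at a DFT level. Bond orders (Wiberg, IAO basis) and IAO charges are ours, at B3LYP-D3(BJ)/def2-SVP on the set's geometries.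

The geometry of the saddle point comes next, and the calculation gives 2.13 Å for C7-C3 and 2.28 Å for C7-C2 at the transition state. Set side by side, C7-C2 at the transition state, 2.28 Å, is longer than C7-C3, 2.13 Å. The forecast that the breaking bond would be the shorter of the two does not hold. The bond orders belonging to these lengths are a bond order of 0.30 for C7-C3 at the transition state and a bond order of 0.22 for C7-C2. The two bonds to nitrogen in the ring show a bond order of 1.06 for C2-N9 and a bond order of 1.57 for C3-N9. On how much of its change each carbon-carbon bond has made: C7-C3 has made 34% of its change in bond order, and C7-C2 has made 77% of its change in bond order. On the comparison of the two: at the transition state, C7-C2 is further along than C7-C3. On their mean: the two forming and breaking bonds have made 56% of their change in bond order on average at the transition state. The three carbon atoms of the ring carry a charge of 0.25 e on C7, a charge of 0.37 e on C2 and a charge of 0.48 e on C3.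

Now the energies. The calculation gives a barrier above the reactant that comes to 52.6 kcal/mol. For the balance between the two sides it gives a -2.5 kcal/mol reaction energy. For the back reaction it gives a reverse barrier above the product that comes to 55.2 kcal/mol.

The verdicts follow, item by item. On the position of the saddle point: the blind forecast that the transition state would be central holds: the saddle point is central. On the forming bond: the blind forecast of 2.02 Å for C7-C3 at the transition state came out 0.11 Å too short, which counts as a hit. On the breaking bond: the forecast of 1.90 Å for C7-C2 came out 0.38 Å too short. On the height: the blind forecast of 33.0 kcal/mol for the barrier came out 19.6 kcal/mol too low.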